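What does one methyl group on the carbon end of a diazoalkane do to its ring closure with an alkyne? I start from the hydrogen member: `[CH2:3]=[N+:9]=[N-:8].CC[C:1]#[C:6]C>>CC[C:1]1=[C:6](C)[N:8]=[N:9][CH2:3]1`. C3 carries two hydrogens and stands at the end of the chain C3, N9, N8. The alkyne is unsymmetrical: C1 bears an ethyl group and C6 bears a methyl group. I read the bonds off the drawing. C3-C1 forms. N8-C6 forms. A ring of five atoms closes, and C3-N9 drops to a single bond. C1 and C6 end up joined by a double bond, and N8 and N9 are doubly bonded in the ring.

Now the methyl member: `C[CH:3]=[N+:9]=[N-:8].CC[C:1]#[C:6]C>>CC[C:1]1=[C:6](C)[N:8]=[N:9][C@H:3]1C`. One hydrogen on C3 has become a methyl group, and the alkyne is untouched. The new group stands directly on C3. C3 is an atom that gains a bond. That gives me three questions. Does the barrier change, and in which direction? Does the bond at the substituted carbon respond? Where does each step end?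

I need energies now. The setting, unless another is named: electronic energy, ωB97M-V/def2-TZVP//B3LYP-D3(BJ)/def2-SVP, the gas phase, with a barrier measured from the separated molecules. I settle the barrier straight away. In the calculation, going from the hydrogen member to the methyl member lowers the barrier in electronic energy above the separated molecules at ωB97M-V/def2-TZVP//B3LYP-D3(BJ)/def2-SVP in the gas phase by 2.2 kcal/mol, from 19.5 kcal/mol to 17.3 kcal/mol.

Next I look inside the two transition states, and I fix my yardstick for the bonds: the bond orders are of Wiberg's kind, in the IAO basis, at B3LYP-D3(BJ)/def2-SVP. Where on the path does each saddle point stand? The transition state is early in both members. I take C3-C1 now, the new bond at the carbon that carries the change. How far has it come in each member? Then I turn to N8-C6, the new bond at the other end of the chain. How far has that one come? And how evenly do the two bonds change? The two members are about the same in the mean share of their change in bond order that the two forming bonds have made, the share of its change in bond order that C3-C1 has made, the share of its change in bond order that N8-C6 has made and the synchronicity, all at the transition state. I take that as the finding and move on.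

Now the end of the path, the finished ring with its nitrogen-nitrogen double bond. The reaction energy in electronic energy between the separate, relaxed molecules of the two sides at ωB97M-V/def2-TZVP//B3LYP-D3(BJ)/def2-SVP in the gas phase for the methyl member, -58.2 kcal/mol, is lower than that for the hydrogen member, -55.7 kcal/mol.

One more question remains: what do the two barriers look like at the level used for the geometries? The barrier in electronic energy above the separated molecules at B3LYP-D3(BJ)/def2-SVP in the gas phase for the methyl member, 14.1 kcal/mol, is lower than that for the hydrogen member, 16.2 kcal/mol.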